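`CO[C:3]1=[CH:5][CH:1]=[CH:2][C@@H:8]1[SiH3:9]>>CO[C@@:3]1([SiH3:9])[CH:5]=[CH:1][CH:2]=[CH:8]1`

`c1cc([C:3]2=[CH:5][CH:1]=[CH:2][C@@H:8]2[SiH3:9])co1>>c1cc([C@:3]2([SiH3:9])[CH:8]=[CH:2][CH:1]=[CH:5]2)co1`

The two reactions drawn here belong to one class: read from left to right, each is a [1,5]-sigmatropic shift of a silyl group around a cyclopentadiene ring.

The methoxy member and the 3-furyl member share the same ring skeleton and the same silyl group. Each reactant is a cyclopentadiene: a five-membered carbon ring with two double bonds and one saturated ring carbon. In both, the saturated carbon is C8, which bears a hydrogen and the silyl group, attached through Si9, and the ring double bonds are C3-C5 and C1-C2. The Si9-C3 bond forms and the Si9-C8 bond breaks, and the silyl group passes from C8 to its ring neighbour C3. In the same step, C3-C5 drops to a single bond, C1-C2 drops to a single bond, C5-C1 rises to a double bond and C8-C2 rises to a double bond. The one group that differs stands on C3, the atom at which the new bond to silicon forms: the methoxy member has a methoxy group there, bound through its oxygen, and the 3-furyl member has a furan ring, bound through a ring carbon. Each product is again a cyclopentadiene, now with C3 as its saturated ring carbon, bearing the silyl group and the varied group on that one atom, while C8 bears a hydrogen and belongs to a ring double bond.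

The zero of both barriers is the reactant at its lowest located minimum; all barriers here are electronic energies in the gas phase; both levels are asked on one set of geometries, optimised at B3LYP-D3(BJ)/def2-SVP; at 1.0 kcal/mol or less a gap counts as too close to call. At B3LYP-D3(BJ)/def2-SVP one finds a barrier of 20.9 kcal/mol for the methoxy member and of 18.1 kcal/mol for the 3-furyl member: the 3-furyl member has the lower one, by 2.8 kcal/mol. At B3LYP-D3(BJ)/def2-TZVP the calculation gives 20.3 kcal/mol for the methoxy member and 17.8 kcal/mol for the 3-furyl member; the gap is 2.5 kcal/mol, and the lower barrier is the 3-furyl member's. From B3LYP-D3(BJ)/def2-SVP to B3LYP-D3(BJ)/def2-TZVP the methoxy member's barrier moves by -0.6 kcal/mol and the 3-furyl member's by -0.3 kcal/mol; the gap between the two, counted as the 3-furyl member's barrier less the methoxy member's, changes from -2.8 kcal/mol to -2.5 kcal/mol, by 0.3 kcal/mol. Over 132 counted pairs, made of 107 reactions of this class, the same change of level moves a barrier by 0.4 kcal/mol in the median and a pair's gap by 0.3 kcal/mol, sizes without sign; eight of ten gaps move by 0.6 kcal/mol or less; of the 98 pairs whose gap is called at B3LYP-D3(BJ)/def2-SVP, the order is kept at B3LYP-D3(BJ)/def2-TZVP by 93, turned round by none and too close to call for 5; the count holds this pair too. With a further pair of the class in view, the gap at B3LYP-D3(BJ)/def2-SVP carries over to B3LYP-D3(BJ)/def2-TZVP as it is, within 0.6 kcal/mol in eight cases of ten; against a gap's 0.3 kcal/mol, a barrier's own median move is 0.4 kcal/mol: more, but not twice as much; none of these numbers says how accurate either level is. With 0.3 kcal/mol, the move of this pair's gap lies within the 0.6 kcal/mol that eight of ten keep; the pair's order holds: the 3-furyl member has the lower barrier at B3LYP-D3(BJ)/def2-SVP and at B3LYP-D3(BJ)/def2-TZVP.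

How often such an estimate holds was counted on some computed cases of the class; for further cases it may hold less often.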